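The diazo partner `[CH2:2]=[N+:9]=[N-:3]` brings a methylene end, C2, bonded to N9, which bears the formal positive charge; the terminal N3 bears the formal negative charge. In the alkyne `C1COC([C:8]#[CH:5])O1`, C5 carries only a hydrogen, while C8 is bonded to a ring carbon flanked by two oxygens. The step as drawn is `[CH2:2]=[N+:9]=[N-:3].C1COC([C:8]#[CH:5])O1>>C1COC([C:8]2=[CH:5][N:3]=[N:9][CH2:2]2)O1`. Two bonds form, C2-C8 and N3-C5. C2-N9 drops to a single bond, and C8-C5 drops from a triple to a double bond. The step drawn here, read from left to right, is a 1,3-dipolar cycloaddition of a diazo compound to an alkyne.

The forecaster judged the alkyne to be only weakly activated. It reasoned that the acetal group was mildly withdrawing through its two oxygens. A barrier typical of a non-activated alkyne was expected. The forecaster thought that counting from the complex would add slightly to the apparent barrier. The forecaster reasoned that two pi bonds were traded for two sigma bonds. It expected the diazo fragment to lose its charge separation. The reaction energy should therefore be strongly negative.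

Unless the sentence names something else, read every energy as electronic energy at ωB97M-V/def2-TZVP on geometries from B3LYP-D3(BJ)/def2-SVP in the gas phase and every barrier as measured from the complex of the two partners. At the saddle point the reacting atoms form a ring of five atoms. This saddle point has a barrier of 17.9 kcal/mol at ωB97M-V/def2-TZVP//B3LYP-D3(BJ)/def2-SVP in the gas phase, in electronic energy, above the complex of the two partners. The blind forecast of 14.0 kcal/mol for the barrier in electronic energy above the complex of the two partners at ωB97M-V/def2-TZVP//B3LYP-D3(BJ)/def2-SVP in the gas phase turned out 3.9 kcal/mol too low.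

The same saddle point can be quoted in other kinds of energy. With zero-point energy included, the calculation has a barrier of 18.2 kcal/mol at ωB97M-V/def2-TZVP//B3LYP-D3(BJ)/def2-SVP in the gas phase, in electronic energy with zero-point energy, above the complex of the two partners. Enthalpy brings a barrier of 17.2 kcal/mol at ωB97M-V/def2-TZVP//B3LYP-D3(BJ)/def2-SVP in the gas phase, in enthalpy, above the complex of the two partners. Free energy brings a barrier of 20.6 kcal/mol at ωB97M-V/def2-TZVP//B3LYP-D3(BJ)/def2-SVP in the gas phase, in free energy (harmonic, 1 atm), above the complex of the two partners. On the geometry's level, the barrier, counted from the complex of the two partners, rises by 2.7 kcal/mol when free energy (harmonic, 1 atm) takes the place of electronic energy at B3LYP-D3(BJ)/def2-SVP in the gas phase.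

The treatment of low modes after Grimme gives each vibration an entropy between that of a harmonic oscillator and that of a free rotor, closer to the rotor the softer the vibration, and it leaves zero-point energy and enthalpy harmonic. This treatment yields a barrier of 19.8 kcal/mol at ωB97M-V/def2-TZVP//B3LYP-D3(BJ)/def2-SVP in the gas phase, in free energy (low modes after Grimme, 1 atm), above the complex of the two partners. The standard state comes next, with a barrier of 20.6 kcal/mol at ωB97M-V/def2-TZVP//B3LYP-D3(BJ)/def2-SVP in the gas phase, in free energy (harmonic, 1 M), above the complex of the two partners and a barrier of 19.8 kcal/mol at ωB97M-V/def2-TZVP//B3LYP-D3(BJ)/def2-SVP in the gas phase, in free energy (low modes after Grimme, 1 M), above the complex of the two partners.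

The level of theory is the remaining variable. Keeping the structures of the saddle point and of the minima on both sides as B3LYP-D3(BJ)/def2-SVP gave them, the barrier in electronic energy above the complex of the two partners in the gas phase is 16.7 kcal/mol at B3LYP-D3(BJ)/def2-SVP, 17.4 kcal/mol at B3LYP/6-31G(d), 17.2 kcal/mol at B3LYP-D3(BJ)/def2-TZVP, 17.6 kcal/mol at M06-2X/6-311+G(d,p) and 17.9 kcal/mol at ωB97M-V/def2-TZVP. Taking the comparisons singly, with B3LYP-D3(BJ)/def2-SVP as the reference, B3LYP/6-31G(d)//B3LYP-D3(BJ)/def2-SVP moves the barrier, counted from the complex of the two partners, by no more than 0.7 kcal/mol, in electronic energy in the gas phase: the two values count as about the same. Next, with B3LYP-D3(BJ)/def2-SVP as the reference, B3LYP-D3(BJ)/def2-TZVP//B3LYP-D3(BJ)/def2-SVP moves the barrier, counted from the complex of the two partners, by no more than 0.5 kcal/mol, in electronic energy in the gas phase: the two values count as about the same. Then, with B3LYP-D3(BJ)/def2-SVP as the reference, M06-2X/6-311+G(d,p)//B3LYP-D3(BJ)/def2-SVP moves the barrier, counted from the complex of the two partners, by no more than 0.9 kcal/mol, in electronic energy in the gas phase: the two values count as about the same.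

The path ends at the product `C1=C(C2OCCO2)CN=N1`. The step has a -51.6 kcal/mol reaction energy at B3LYP-D3(BJ)/def2-SVP in the gas phase, in electronic energy, between the minima at the two ends of the path. It also has a -55.5 kcal/mol reaction energy at ωB97M-V/def2-TZVP//B3LYP-D3(BJ)/def2-SVP in the gas phase, in electronic energy, between the minima at the two ends of the path. The blind forecast of -45.0 kcal/mol for the reaction energy in electronic energy between the minima at the two ends of the path at ωB97M-V/def2-TZVP//B3LYP-D3(BJ)/def2-SVP in the gas phase turned out 10.5 kcal/mol too high.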